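`Br[c:2]1[cH:6][cH:4]o[cH:8]1.O=[N+]([O-])[CH:1]=[CH2:7]`

Notes to self, from the structures. Two bonds have to be made: C4-C7 and C8-C1. Nothing breaks outright. C4-C6, C2-C8 and C7-C1 each drop to a single bond, and C6-C2 rises to a double bond. Reading the labels: in `Br[c:2]1[cH:6][cH:4]o[cH:8]1`, C4 and C8 are the two ring carbons attached to the oxygen, and C2 carries the bromine. In `[CH2:7]=[CH:1][N+](=O)[O-]`, C1 carries the nitro group and C7 is the methylene end. In the drawn product `O=[N+]([O-])[C@@H:1]1[CH2:7][C@@H:4]2[CH:6]=[C:2](Br)[C@H:8]1O2` the oxygen bridges C4 and C8, inside a new six-membered carbon ring running C1, C8, C2, C6, C4, C7. The step drawn here, read from left to right, is a Diels-Alder reaction. The reacting atoms form a ring of six atoms at the transition state, and its shape is endo.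

What is open here? How high is the barrier? Counted from where: the two molecules apart, or the complex they form? How far does the number move when the energies are redone on the same structures by other methods? And what happens once a solvent surrounds everything?

A convention for these notes: energies are given in electronic energy at ωB97M-V/def2-TZVP//B3LYP-D3(BJ)/def2-SVP in the gas phase, unless something else is named, and a barrier is counted from the separated molecules. For the partners taken apart, the calculation gives a barrier in electronic energy above the separated molecules at ωB97M-V/def2-TZVP//B3LYP-D3(BJ)/def2-SVP in the gas phase that comes to 15.6 kcal/mol.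

Now the starting point. The same saddle point also carries a barrier in electronic energy above the complex of the two partners at ωB97M-V/def2-TZVP//B3LYP-D3(BJ)/def2-SVP in the gas phase that comes to 20.2 kcal/mol. Same structures, second zero, second number. Next, the distance between the two zeros, taken where the geometries themselves were obtained. Counted from the complex of the two partners the barrier in electronic energy at B3LYP-D3(BJ)/def2-SVP in the gas phase is 6.4 kcal/mol higher than counted from the separated molecules. Keep basis-set superposition in mind: with a double-zeta basis, partners that sit close use each other's basis functions, so the complex and the saddle point both come out a few kcal/mol too low relative to the separated molecules.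

Now on to the methods, with the structures held still. In the calculation, keeping the structures of the saddle point and of the minima on both sides as B3LYP-D3(BJ)/def2-SVP gave them, the barrier in electronic energy above the separated molecules in the gas phase is 11.1 kcal/mol at B3LYP-D3(BJ)/def2-SVP, 10.4 kcal/mol at B3LYP-D3(BJ)/6-31G(d), 15.0 kcal/mol at M06-2X/def2-TZVP, 14.1 kcal/mol at ωB97X-D/def2-SVP and 15.6 kcal/mol at ωB97M-V/def2-TZVP. Shift by shift, going from B3LYP-D3(BJ)/def2-SVP to B3LYP-D3(BJ)/6-31G(d)//B3LYP-D3(BJ)/def2-SVP, in electronic energy in the gas phase, moves the barrier, counted from the separated molecules, by 0.8 kcal/mol, which counts as about the same. Next, going from B3LYP-D3(BJ)/def2-SVP to M06-2X/def2-TZVP//B3LYP-D3(BJ)/def2-SVP, in electronic energy in the gas phase, raises the barrier, counted from the separated molecules, by 3.9 kcal/mol. And going from B3LYP-D3(BJ)/def2-SVP to ωB97X-D/def2-SVP//B3LYP-D3(BJ)/def2-SVP, in electronic energy in the gas phase, raises the barrier, counted from the separated molecules, by 3.0 kcal/mol.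

Last question, the surroundings. Going from the gas phase to a conductor-like polarizable continuum model of acetonitrile at B3LYP-D3(BJ)/def2-SVP, in electronic energy, lowers the barrier, counted from the separated molecules, by 1.5 kcal/mol. Beside it, going from the gas phase to the SMD (solvation model based on density) continuum model of acetonitrile at B3LYP-D3(BJ)/def2-SVP, in electronic energy, lowers the barrier, counted from the separated molecules, by 2.1 kcal/mol. Then the other solvent, one at a time: going from the gas phase to a conductor-like polarizable continuum model of toluene at B3LYP-D3(BJ)/def2-SVP, in electronic energy, moves the barrier, counted from the separated molecules, by 0.7 kcal/mol, which counts as about the same. Finally, going from the gas phase to the SMD (solvation model based on density) continuum model of toluene at B3LYP-D3(BJ)/def2-SVP, in electronic energy, moves the barrier, counted from the separated molecules, by 0.8 kcal/mol, which counts as about the same.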